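`Cl[C:3](=[CH2:6])[CH:1]=[O:5].C1C[CH:8]=[CH:7]O1>>Cl[C:3]1=[CH:1][O:5][C@@H:7]2OCC[C@@H:8]2[CH2:6]1`

`CC[C:3](=[CH2:6])[CH:1]=[O:5].C1C[CH:8]=[CH:7]O1>>CC[C:3]1=[CH:1][O:5][C@H:7]2OCC[C@H:8]2[CH2:6]1`

The two reactions drawn here belong to one class: read from left to right, each is a hetero-Diels-Alder reaction of a heterodiene with an alkene.

The chloro member and the ethyl member share the same alkene and the same heterodiene skeleton. The alkene is a five-membered ring of four carbons and one oxygen, with a double bond between C8 and C7; C7 is the alkene carbon attached to the ring oxygen. The heterodiene is a small unsaturated aldehyde: the aldehyde carbon C1 carries O5 and is joined to C3, and C3 carries the terminal methylene carbon C6. In both members, two bonds form, C6-C8 and O5-C7, and no bond breaks outright. C6-C3, C1-O5 and C8-C7 each drop to a single bond, and C3-C1 rises to a double bond. The one change is the group on C3: a chlorine atom in the chloro member, an ethyl group in the ethyl member. C3 takes on no new partner, and it stands directly next to C6, which does. Each product has two fused rings: a new six-membered ring of O5, C1, C3, C6, C8 and C7 shares the C8-C7 bond with the five-membered ring. C7 carries two oxygens, O5 and the ring oxygen. The chlorine atom or ethyl group stays on C3, now a carbon of the ring's double bond.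

A gap is called only where it is larger than 1.0 kcal/mol; both kinds of energy rest on the geometries computed at B3LYP-D3(BJ)/def2-SVP, and the harmonic frequencies are computed there too; for either member a barrier is the height above the separated molecules; all barriers here come from one level, B3LYP-D3(BJ)/def2-SVP, in the gas phase; to get the zero-point-corrected energy, the harmonic vibrations' zero-point energy is added to the electronic energy.

In electronic energy one finds a barrier of 6.5 kcal/mol for the chloro member and of 13.8 kcal/mol for the ethyl member: the two lie 7.3 kcal/mol apart, and the chloro member has the lower barrier.

In the zero-point-corrected energy the calculation gives 8.8 kcal/mol for the chloro member and 15.6 kcal/mol for the ethyl member: the two lie 6.8 kcal/mol apart, and the chloro member has the lower barrier.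

Going from electronic energy to the zero-point-corrected energy, the barrier of the chloro member moves by +2.3 kcal/mol, that of the ethyl member by +1.8 kcal/mol; the ethyl member's barrier less the chloro member's makes a gap of +7.3 kcal/mol before the change and of +6.8 kcal/mol after, a move of 0.5 kcal/mol.

With 110 pairs of 138 reactions of this class counted, barriers move by 1.7 kcal/mol in the median, gaps by 0.2 kcal/mol, each taken without its sign; in eight of ten pairs the gap moves by 0.2 kcal/mol at most; where the gap is called in electronic energy, in 65 pairs, the order holds in the zero-point-corrected energy in 64, turns in none and is too close to call in 1; this pair is one of those counted.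

Should a further pair of this class come up, the gap in electronic energy carries over to the zero-point-corrected energy as it is, within 0.2 kcal/mol in eight cases of ten; the barriers themselves move at least twice as far: 1.7 kcal/mol in the median against 0.2 kcal/mol; what is counted is what the change of the kind of energy does to a pair's gap, not the error of the harmonic treatment.

With 0.5 kcal/mol, the move of this pair's gap lies beyond the allowance of 0.2 kcal/mol; and the order stands: the lower barrier is the chloro member's in electronic energy and in the zero-point-corrected energy.

How often such an estimate holds was counted on some computed cases of the class; for further cases it may hold less often.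

Outside that comparison, on the same geometries, the more reliable ωB97M-V/def2-TZVP gives electronic barriers of 14.6 kcal/mol for the chloro member and 21.2 kcal/mol for the ethyl member.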